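Start with the drawing: `C[N+:6](=[CH2:10])[CH-:1]/[CH:9]=[C:5](/c1cccc([N+](=O)[O-])c1)[CH3:7]>>C[N:6]([CH3:10])/[CH:1]=[CH:9]\[C:5](c1cccc([N+](=O)[O-])c1)=[CH2:7]`. On the left, H7 is one of the hydrogens of a methyl group, and C7 is the carbon of that methyl group. C7 sits on C5, which also carries a phenyl ring with a nitro group. C5 is double-bonded to C9, C9 is joined to C1, and C1 bears the formal minus charge. C1 is bonded to N6, which has the formal plus charge, a methyl group of its own and the methylene carbon C10, drawn double-bonded to it.

The step drawn here, read from left to right, is a [1,6] shift of hydrogen from a methyl group, cis to the dipole on the far carbon of the vinyl group, to the methylene end of a vinyl azomethine ylide, giving an N-methyl-1-aminodiene.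

Comparing the two sides, one bond forms and one breaks: H7-C10 forms and H7-C7 breaks. The drawing also rewrites the chain between them: C7-C5 rises to a double bond, C5-C9 drops to a single bond, C9-C1 rises to a double bond and N6-C10 drops to a single bond.

That leaves plain questions for a chemist looking at this hydrogen. How long are its two bonds at the saddle point? How far has each one come, and how far has the chain come? Does the charge on H7 change on the way? How high is the climb, and where does the step end?

The saddle point shows lengths of 1.50 Å for H7-C10 and 1.28 Å for H7-C7 at the transition state. For scale, the reactant has H7-C7 at 1.12 Å at the reactant end of the path, and the product has H7-C10 at 1.11 Å at the product end of the path.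

The bond orders are of Wiberg's kind, in the IAO basis and the charges are IAO charges, at B3LYP-D3(BJ)/def2-SVP. The two bonds to the moving hydrogen stand at H7-C10 with a bond order of 0.36 at the transition state and H7-C7 with a bond order of 0.57. H7-C10 has covered 34% of the way to its product bond order, and H7-C7 has covered 35% of the way to its product bond order. H7-C7 and H7-C10 are about equally far along at the transition state.

In the chain, the two bonds headed for double bonds show C7-C5 with a bond order of 1.26 at the transition state and C9-C1 with a bond order of 1.45. The two headed for single bonds show C5-C9 with a bond order of 1.38 and N6-C10 with a bond order of 1.23.

Now the charge on the hydrogen. In the calculation, H7 has 0.13 e on H7 at the reactant end of the path and 0.14 e on H7 at the transition state. The carbon it is leaving has -0.39 e on C7 at the reactant end of the path and -0.37 e on C7 at the transition state, and the carbon receiving it has -0.30 e on C10 at the reactant end of the path and -0.29 e on C10 at the transition state.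

Where does this saddle point lie between the two ends? This is an early transition state, and the path runs in one stage.

That brings us to the energies. Unless the sentence names something else, read every energy as electronic energy at ωB97M-V/def2-TZVP on geometries from B3LYP-D3(BJ)/def2-SVP in the gas phase and every barrier as measured from the minimum at the reactant end of the path. The climb comes out as a 5.1 kcal/mol barrier above the minimum at the reactant end of the path, in electronic energy at ωB97M-V/def2-TZVP//B3LYP-D3(BJ)/def2-SVP in the gas phase. For the whole step, the computed result is a -25.3 kcal/mol reaction energy between the minima at the two ends of the path, in electronic energy at ωB97M-V/def2-TZVP//B3LYP-D3(BJ)/def2-SVP in the gas phase.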